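The forecaster could see the structures, the bonds that change, the level, the medium and what was asked; it could see no number of the calculation. So let us put on the board exactly what it had: `COC(=O)C[C:4]#[N+:3][S-:7].c1csc([CH:5]=[CH2:9])c1>>COC(=O)C[C:4]1=[N:3][S:7][C@@H:5](c2cccs2)[CH2:9]1`. As drawn, from left to right, this step is a 1,3-dipolar cycloaddition of a nitrile sulfide to an alkene. Partner A is `COC(=O)C[C:4]#[N+:3][S-:7]`, which bears N3, C4 and S7, and partner B is `[CH2:9]=[CH:5]c1cccs1`, which bears C5 and C9. Let us read the drawing slowly. C4 carries a methylene that bears the ester group, and N3 links C4 to the terminal S7. C5 carries the thiophene ring, and C9 is the terminal carbon of the vinyl group. Two bonds form, C4-C9 and S7-C5. The product as drawn holds a five-membered ring.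

Now we retrace the forecaster's thinking. The forecaster reasoned that any charge or radical character at C5 would spread into the thiophene ring. It reasoned that C5 would therefore stay loosely bound the longest, and that C9 would close onto C4 first. The sulfur end should be large and polarisable, and its bonds to carbon should be long in any case. The forecaster expected S7-C5 to be the longer of the two distances on both counts, and it guessed a length for each. The forecaster judged that the ring closure should be strongly exothermic, since it would destroy the linear dipole and build two sigma bonds. It concluded that such a descent would bring the transition state early, with the partners still far apart. The vinyl group on the thiophene should pair well with the electrophilic carbon of the dipole, and that should ease the climb. The ester group one methylene away from C4 should exert only a mild pull. The forecaster inferred a figure for the barrier from all this.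

Now we open the calculation and walk along the path. The path has a single stage, and at the saddle point we find a single imaginary frequency of 347i cm-1. In that mode, of the stretching of the two forming bonds in the imaginary mode, C4-C9 makes up 91%.

Let us take the distances one at a time, starting at the carbon end of the new ring. The optimised structure has C4-C9 measuring 2.19 Å at the transition state; the forecast of 2.25 Å for C4-C9 is 0.06 Å longer than the calculated value and counts as a hit. At the sulfur end the same structure has S7-C5 measuring 3.02 Å. The forecast of 2.55 Å for S7-C5 is 0.47 Å shorter than the calculated value. For scale, we write beside these the finished ring, with C4-C9 measuring 1.52 Å at the product end of the path and S7-C5 measuring 1.88 Å.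

Distances alone leave open how far each bond has come, so we need a second measure. For that question, by bond order is meant the Wiberg bond order in the IAO basis, by charge the IAO charge, at B3LYP-D3(BJ)/def2-SVP. At the saddle point we write down C4-C9 with a bond order of 0.30 at the transition state and S7-C5 with a bond order of 0.17. In the old multiple bonds we find C4-N3 with a bond order of 2.17 and C9-C5 with a bond order of 1.59. C4-C9 has covered 30% of the way to its product bond order, and S7-C5 has covered 18% of the way to its product bond order. On average the two forming bonds stand at 24% of their change in bond order, and the calculation adds a synchronicity of 0.76 at the transition state. On the look of this saddle point, the blind forecast that the transition state would be early holds: this is an early transition state.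

What about electrons passing between the two molecules? Partner B has given up 0.03 e of charge at the transition state, and partner A has taken up 0.03 e of charge at the transition state. On the orbital side of the board, the gap from the HOMO of partner A to the LUMO of partner B at B3LYP-D3(BJ)/def2-SVP, 4.6 eV, is smaller than the gap from the HOMO of partner B to the LUMO of partner A at B3LYP-D3(BJ)/def2-SVP, 5.4 eV.

That leaves the energies, which we have kept for the end. Unless something else is named, an energy here is an electronic energy at ωB97X-D/def2-TZVP on geometries from B3LYP-D3(BJ)/def2-SVP in the gas phase, and a barrier is counted from the separated molecules. We begin with the price of reshaping the partners: the electronic distortion energy of partner B at B3LYP-D3(BJ)/def2-SVP in the gas phase, 3.5 kcal/mol, is smaller than that of partner A, 13.2 kcal/mol. Opposite that entry we write an electronic interaction energy of -16.8 kcal/mol between the two distorted partners at the transition state at B3LYP-D3(BJ)/def2-SVP in the gas phase. Across the whole step the calculation has a reaction energy of -49.4 kcal/mol in electronic energy between the separate, relaxed molecules of the two sides at ωB97X-D/def2-TZVP//B3LYP-D3(BJ)/def2-SVP in the gas phase. The climb itself, the number we have been walking toward, comes out as a barrier of 8.5 kcal/mol in electronic energy above the separated molecules at ωB97X-D/def2-TZVP//B3LYP-D3(BJ)/def2-SVP in the gas phase. The blind forecast of 13.0 kcal/mol for the barrier in electronic energy above the separated molecules at ωB97X-D/def2-TZVP//B3LYP-D3(BJ)/def2-SVP in the gas phase lies 4.5 kcal/mol over the calculated value.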